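`O=[C:8]=[C:2](F)F.FC(F)(F)OC[C:5]#[CH:3]`

Two bonds have to be made in this step, C2-C3 and C8-C5, and the reaction as drawn is `O=[C:8]=[C:2](F)F.FC(F)(F)OC[C:5]#[CH:3]>>O=[C:8]1[C:2](F)(F)[CH:3]=[C:5]1COC(F)(F)F`.

As drawn, from left to right, this step is a [2+2] cycloaddition of a ketene with an alkyne to a cyclobutenone.

The drawing also assigns new orders to two existing bonds: C2-C8 is a double bond in the ketene `O=[C:8]=[C:2](F)F` and a single bond in the product `O=[C:8]1[C:5](COC(F)(F)F)=[CH:3][C:2]1(F)F`, while C5-C3 is a triple bond in the alkyne `[CH:3]#[C:5]COC(F)(F)F` and a double bond in the product. In the ketene, C8 carries the oxygen and C2 carries both fluorine atoms. In the alkyne, C3 carries a hydrogen and C5 carries the methylene group that leads through oxygen to the trifluoromethyl group. The drawing pairs C8 with C5 and C2 with C3, so the carbonyl carbon C8 ends up bonded to the substituted carbon C5, and the fluorinated carbon C2 ends up bonded to C3. The product holds a four-membered ring. The two fluorine atoms stay on C2, the hydrogen stays on C3, and the side chain stays on C5.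

The structures settle the connectivity and leave the course of the path open, so the discussion now keeps to what the calculation shows. Bond orders are Wiberg bond orders in the IAO basis.

Do C2-C3 and C8-C5 change together or one after the other? Along the path C8-C5 changes before C2-C3. C8-C5 reaches half of its change at 22% of the stretch of the path in which the bonds change, whereas C2-C3 reaches half of its change at 63% of that stretch.

For the energies that enter from here on, the setting, unless another is named: electronic energy, B3LYP-D3(BJ)/def2-SVP, the gas phase, with a barrier measured from the complex of the two partners.

Where does the transition state lie? 17% of the stretch of the path in which the bonds change lies before the transition state. Judged by how far the bond changes have come at the transition state, 22% on average (under 40% early, over 60% late), the transition state is early; the per cent of the stretch says where it lies on the way, which is another measure.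

How high does the path climb at that saddle point? The calculation finds a barrier of 9.5 kcal/mol at B3LYP-D3(BJ)/def2-SVP in the gas phase, in electronic energy, above the complex of the two partners. Beside it stands a barrier of 12.2 kcal/mol at ωB97M-V/def2-TZVP//B3LYP-D3(BJ)/def2-SVP in the gas phase, in electronic energy, above the complex of the two partners.

Which of the two new bonds has come further at the saddle point? At the transition state, C2-C3 is less advanced than C8-C5. The path runs in two stages through a single transition state, with no minimum between them.

Consider now the pair C8 and C5, and with it the pair C2 and C3. At 25% of the stretch of the path in which the bonds change, the electronic energy at B3LYP-D3(BJ)/def2-SVP in the gas phase is 7.6 kcal/mol above the complex of the two partners, with C2-C3 at 2.72 Å (bond order 0.22), C8-C5 at 1.68 Å (0.62).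

Look again at C2-C3, the bond drawn between the carbon bearing the fluorine atoms and the carbon bearing the hydrogen. At 99% of that stretch the energy is -36.2 kcal/mol, with C2-C3 at 1.61 Å (bond order 0.91), C8-C5 at 1.50 Å (0.95). From the point at 99% of that stretch the energy has 33.3 kcal/mol yet to fall to the minimum at the product end of the path. Over the whole step the calculation gives a reaction energy of -69.5 kcal/mol at B3LYP-D3(BJ)/def2-SVP in the gas phase, in electronic energy, between the minima at the two ends of the path.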